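`COc1ccc([N+:4]([CH-:2][C:3](C)=[CH2:9])=[CH2:6])cc1>>COc1ccc([N:4]2[CH:2]=[C:3](C)[CH2:9][CH2:6]2)cc1`

`C[C:3](=[CH2:9])[CH-:2][N+:4](c1c(F)c(F)c(F)c(F)c1F)=[CH2:6]>>C[C:3]1=[CH:2][N:4](c2c(F)c(F)c(F)c(F)c2F)[CH2:6][CH2:9]1`

The two reactions shown share their class: either one, taken from left to right as drawn, is a 1,5-electrocyclisation of a C-vinyl azomethine ylide.

One group separates the two structures: the group on N4, which is 4-methoxyphenyl in the 4-methoxyphenyl member and pentafluorophenyl in the pentafluorophenyl member. In the 4-methoxyphenyl member a methoxy group stands on the ring carbon opposite N4; in the pentafluorophenyl member a fluorine stands on each of the five other ring carbons.

In both reactions the left-hand side is an open chain with two formal charges. N4 carries the plus charge and a double bond to the methylene carbon C6. C2, next to N4, carries the minus charge. C2 is singly bonded to C3, and C3 is doubly bonded to the methylene carbon C9. The right-hand side is a neutral molecule with a five-membered ring made up of N4, C2, C3, C9 and C6.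

The right-hand side has a new bond, C6-C9, which the left-hand side lacks. N4-C6 drops to a single bond. C3-C9 drops to a single bond. C2-C3 rises to a double bond. Both formal charges are gone.

The changed group sits directly on N4 on both sides: on the left on the positively charged nitrogen, on the right on the ring nitrogen. N4 is an atom whose bonds change. C2 and C6 stand next to it, and C6 is one end of the new bond.

Either member's reaction energy is a difference between the reactant and the product, each at its lowest located minimum: right-hand side less left-hand side; structures are not part of the comparison: reactants and products are those of B3LYP-D3(BJ)/def2-SVP, and so are the harmonic frequencies; which member has the lower, that is the more negative, reaction energy is said only for differences above 1.0 kcal/mol; only the kind of energy changes; level and medium stay B3LYP-D3(BJ)/def2-SVP and the gas phase; in the free energies the temperature is 298.15 K and each molecule is an ideal gas at 1 atm.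

In electronic energy the 4-methoxyphenyl member shows a reaction energy of -43.1 kcal/mol, the pentafluorophenyl member one of -48.2 kcal/mol; the two differ by 5.1 kcal/mol, with the pentafluorophenyl member the lower.

For the reaction energy in free energy the calculation returns -41.1 kcal/mol for the 4-methoxyphenyl member and -45.1 kcal/mol for the pentafluorophenyl member: a difference of 4.0 kcal/mol, and the pentafluorophenyl member lies lower.

Run the pentafluorophenyl member's reaction forwards and the 4-methoxyphenyl member's backwards, on paper: the energy of that exchange is the pentafluorophenyl member's reaction energy less the 4-methoxyphenyl member's.

The step from electronic energy to free energy changes the reaction energy of the 4-methoxyphenyl member by +2.0 kcal/mol and that of the pentafluorophenyl member by +3.1 kcal/mol; the difference between the two changes by 1.1 kcal/mol, from -5.1 kcal/mol to -4.0 kcal/mol.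

Within the class (154 counted pairs from 112 reactions), the median sizes are 2.7 kcal/mol for the shift of a reaction energy and 0.3 kcal/mol for the change of a difference; in eight pairs out of ten the change stays at 0.8 kcal/mol or less; ranking is possible in electronic energy for 132 pairs: in free energy the ranking comes out the same in 125, opposite in none, too close to call in 7; this pair was itself counted for the class.

On a further pair from this class, the difference in electronic energy serves as the estimate in free energy, to within 0.8 kcal/mol eight times out of ten; the lower member stays the lower in 125 of 132 pairs that can be ranked; one reaction energy alone shifts by 2.7 kcal/mol in the median, at least double the 0.3 kcal/mol of a difference; the accuracy of the harmonic treatment is not what these counts test.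

The rule, applied to this pair, misses by 1.1 kcal/mol, outside the 0.8 kcal/mol allowed; in electronic energy as in free energy, the lower reaction energy belongs to the pentafluorophenyl member.

How often such an estimate holds was counted on some computed cases of the class; for further cases it may hold less often.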